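Which bonds have to change in `c12cc(c(c(c1O[C@@H]1[C@H]2COc2c1[c:5]c(c(c2)OC)OC[CH:1]=[CH2:6])O)OC)OC>>[CH2:6]1[CH:1]COc2[c:5]1c1c(cc2OC)OC[C@H]2c3c(c(O)c(OC)c(OC)c3)O[C@H]21`? C6-C5 forms, and it is the one new bond as drawn. No bond breaks as drawn, and C6-C1 falls to a single bond. The reaction is a six-membered ring closure by an aryl radical onto an allyl group.

What stands on the reacting atoms? C5 is a carbon of a benzene ring, drawn as the radical centre, with no hydrogen on it. One ring neighbour of C5 carries the oxygen of the allyl group. From that oxygen a methylene group runs to C1, and C6 is the terminal methylene of the double bond. C1 bears one hydrogen. In the product C6 is a methylene group between C5 and C1, and C1 is drawn as the radical centre.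

Two things have to be known about the transition state. How close are C5 and C6 there? Does the double bond show any change at that point? The computed structure has C6-C5 of length 2.38 Å at the saddle point, beside C6-C1 of length 1.34 Å at the saddle point. To read the second of these, the pictures on either side are needed. The reactant has C6-C1 of length 1.32 Å at the start of the path. The product has C6-C5 measuring 1.51 Å at the path's product end, together with a C6-C1 distance of 1.48 Å at the end of the path.

Any energy needs its terms stated, and here they are the setting: gas-phase electronic energy, with barriers counted from the starting minimum. The source of both geometries and energies is the neural network potential OrbMol v2. How high is the barrier for this ring closure? The computation returns a 5.9 kcal/mol barrier. And how does the product compare with the reactant in energy? The balance of the step is a -40.0 kcal/mol reaction energy, from start to end of the path. The path was traced from a single starting conformer. The potential mimics ωB97M-V in def2-TZVPD.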